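In `CC(C)[N:1]=[N+:7]=[N-:8].CC/[CH:6]=[CH:2]/C>>CC[C@@H:6]1[N:8]=[N:7][N:1](C(C)C)[C@H:2]1C`, the isopropyl group sits on N1, at one end of the azide chain N1, N7, N8, and N8 at the other end carries no group. On the alkene, C2 bears a methyl group and C6 an ethyl group, and each of these two carbons also keeps one hydrogen.

Which bonds have to change? N1-C2 forms and N8-C6 forms, so the atoms N1, N7, N8, C6 and C2 close a five-membered ring in the product. C2-C6 drops to a single bond, and N1-N7 drops to a single bond as well. The isopropyl group stays on N1, which ends up as a ring nitrogen next to C2. As drawn, from left to right, this step is a 1,3-dipolar cycloaddition of an azide to an alkene.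

Where does the saddle point of this step come from? It and the minima on both sides were optimised at B3LYP-D3(BJ)/def2-SVP in gas phase, and every other level in this text is a single point on those geometries. At the saddle point, the reacting atoms form a ring of five atoms. Three questions are open. How high is the barrier at the geometry's own level? What do the other levels give for this one saddle point? How far apart do the numbers lie?

Start with the geometry's own level. Unless the sentence names something else, read every energy as electronic energy at B3LYP-D3(BJ)/def2-SVP in the gas phase and every barrier as measured from the separated molecules. For this step the calculation finds a 14.5 kcal/mol barrier above the separated molecules, in electronic energy at B3LYP-D3(BJ)/def2-SVP in the gas phase.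

What does a second level give for the same saddle point? On the same geometries, this step has a 20.2 kcal/mol barrier above the separated molecules, in electronic energy at M06-2X/6-311+G(d,p)//B3LYP-D3(BJ)/def2-SVP in the gas phase.

And a third level? Here the step has an 18.4 kcal/mol barrier above the separated molecules, in electronic energy at ωB97X-D/def2-SVP//B3LYP-D3(BJ)/def2-SVP in the gas phase.

Now the other end of the path: what separates the two starting molecules from the closed ring? The step comes with a -29.1 kcal/mol reaction energy between the separate, relaxed molecules of the two sides, in electronic energy at B3LYP-D3(BJ)/def2-SVP in the gas phase. Next stands a -32.4 kcal/mol reaction energy between the separate, relaxed molecules of the two sides, in electronic energy at M06-2X/6-311+G(d,p)//B3LYP-D3(BJ)/def2-SVP in the gas phase. The last entry is a -36.5 kcal/mol reaction energy between the separate, relaxed molecules of the two sides, in electronic energy at ωB97X-D/def2-SVP//B3LYP-D3(BJ)/def2-SVP in the gas phase.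

How far does each barrier lie from the one at the geometry's own level? For the second level, from B3LYP-D3(BJ)/def2-SVP to M06-2X/6-311+G(d,p)//B3LYP-D3(BJ)/def2-SVP the barrier, counted from the separated molecules, rises by 5.7 kcal/mol; both barriers are in electronic energy in the gas phase. For the third, from B3LYP-D3(BJ)/def2-SVP to ωB97X-D/def2-SVP//B3LYP-D3(BJ)/def2-SVP the barrier, counted from the separated molecules, rises by 3.9 kcal/mol; both barriers are in electronic energy in the gas phase.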